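`COc1ccc([C:7]#[N+:9][CH2-:1])cc1.FC[C:4]#[CH:8]`

Take a look at the two molecules on the board. In the nitrile ylide, C7 carries a phenyl ring with a methoxy group in the para position. C7 is triply bonded to N9, which bears a formal plus charge, and N9 holds C1, a methylene end with a formal minus charge. In the alkyne, C8 is the terminal carbon with its hydrogen, and C4 carries the fluoromethyl group. The step as drawn is `COc1ccc([C:7]#[N+:9][CH2-:1])cc1.FC[C:4]#[CH:8]>>COc1ccc([C:7]2=[N:9][CH2:1][C:4](CF)=[CH:8]2)cc1`. As drawn, from left to right, this step is a 1,3-dipolar cycloaddition of a nitrile ylide to an alkyne. Two new bonds form, C7-C8 and C1-C4. The drawn product holds a five-membered ring with one nitrogen in it.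

How high is the barrier of this step? Which kind of energy do you quote, and where do you start counting? One convention first: what follows is electronic energy at ωB97M-V/def2-TZVP on geometries from B3LYP-D3(BJ)/def2-SVP in the gas phase wherever nothing else is named, with each barrier counted from the separated molecules. The saddle point of this step has a barrier in electronic energy above the separated molecules at ωB97M-V/def2-TZVP//B3LYP-D3(BJ)/def2-SVP in the gas phase that comes to 5.4 kcal/mol.

Now go from one kind of energy to the next. What about zero-point energy? With it you have a barrier in electronic energy with zero-point energy above the separated molecules at ωB97M-V/def2-TZVP//B3LYP-D3(BJ)/def2-SVP in the gas phase that comes to 6.1 kcal/mol. And enthalpy? Next comes a barrier in enthalpy above the separated molecules at ωB97M-V/def2-TZVP//B3LYP-D3(BJ)/def2-SVP in the gas phase that comes to 5.9 kcal/mol.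

The quantity that enters the rate of a step is the gap between the saddle point and its starting point with all thermal terms counted in at a given temperature and pressure. For this step you get a barrier in free energy (harmonic, 1 atm) above the separated molecules at ωB97M-V/def2-TZVP//B3LYP-D3(BJ)/def2-SVP in the gas phase that comes to 17.4 kcal/mol. Treat the low modes differently and you have a barrier in free energy (low modes after Grimme, 1 atm) above the separated molecules at ωB97M-V/def2-TZVP//B3LYP-D3(BJ)/def2-SVP in the gas phase that comes to 18.6 kcal/mol. What does the standard state do? The harmonic treatment now gives a barrier in free energy (harmonic, 1 M) above the separated molecules at ωB97M-V/def2-TZVP//B3LYP-D3(BJ)/def2-SVP in the gas phase that comes to 15.5 kcal/mol. Beside it stands a barrier in free energy (low modes after Grimme, 1 M) above the separated molecules at ωB97M-V/def2-TZVP//B3LYP-D3(BJ)/def2-SVP in the gas phase that comes to 16.7 kcal/mol.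

So far the zero has been the separated molecules. The two partners also form a complex, and that minimum is a starting point as well. What does the count look like from there? For the same saddle point you find a barrier in electronic energy above the complex of the two partners at ωB97M-V/def2-TZVP//B3LYP-D3(BJ)/def2-SVP in the gas phase that comes to 7.9 kcal/mol. The free-energy count from that complex yields a barrier in free energy (low modes after Grimme, 1 atm) above the complex of the two partners at ωB97M-V/def2-TZVP//B3LYP-D3(BJ)/def2-SVP in the gas phase that comes to 9.7 kcal/mol.

Where does the step lead? The path has a reaction energy in electronic energy between the minima at the two ends of the path at B3LYP-D3(BJ)/def2-SVP in the gas phase that comes to -91.9 kcal/mol. It also has a reaction energy in electronic energy between the minima at the two ends of the path at ωB97M-V/def2-TZVP//B3LYP-D3(BJ)/def2-SVP in the gas phase that comes to -95.6 kcal/mol.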